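`C[C:9]#[N+:1][O-:7].N#CC/[N:8]=[CH:2]/c1ccccc1>>C[C:9]1=[N:1][O:7][C@@H:2](c2ccccc2)[N:8]1CC#N`

`C[C:9]#[N+:1][O-:7].FC(F)(F)/[N:8]=[CH:2]/c1ccccc1>>C[C:9]1=[N:1][O:7][C@H:2](c2ccccc2)[N:8]1C(F)(F)F`

As drawn, from left to right, either reaction is a 1,3-dipolar cycloaddition of a nitrile oxide to an imine.

The one change between the two drawings is the group on N8 of the imine. The cyanomethyl member carries a cyanomethyl group there, a methylene bearing a cyano group; the trifluoromethyl member carries a trifluoromethyl group, a carbon bearing three fluorines. Everything else is shared. The nitrile oxide has a methyl group on C9, and C9 is triple-bonded to N1. N1 carries the positive charge and is bonded to O7, which carries the negative charge. The imine has a phenyl ring and a hydrogen on C2, and C2 is double-bonded to N8.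

Two bonds form, C9-N8 and O7-C2, and none breaks. C9-N1 goes from a triple bond to a double bond, and N8-C2 drops to a single bond. The changed group stands directly on N8, one of the reacting atoms, and N8 is one end of the new C9-N8 bond. The group's own atoms take part in none of these bond changes.

Each product is a five-membered ring of C9, N1, O7, C2 and N8, with C9-N1 as its one double bond. The methyl group stays on C9, the phenyl ring on C2, and the varied group on N8. C2 is a stereocentre in both products.

At 1.0 kcal/mol or less a gap counts as too close to call; electronic energy and the level B3LYP-D3(BJ)/def2-SVP hold for every barrier here; no structure is optimised anew in the solvent model: the geometries are the gas-phase ones; for either member a barrier is the height above the separated molecules.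

In the gas phase the calculation gives 5.4 kcal/mol for the cyanomethyl member and 6.6 kcal/mol for the trifluoromethyl member; between the two lies a gap of 1.2 kcal/mol, the cyanomethyl member being the lower.

The barriers in a conductor-like polarizable continuum model of toluene are 7.1 kcal/mol for the cyanomethyl member and 8.2 kcal/mol for the trifluoromethyl member: the cyanomethyl member has the lower one, by 1.1 kcal/mol.

The barriers move by +1.7 kcal/mol for the cyanomethyl member and by +1.6 kcal/mol for the trifluoromethyl member between the gas phase and the conductor-like model of toluene; the gap, the trifluoromethyl member's barrier less the cyanomethyl member's, goes from +1.2 kcal/mol to +1.1 kcal/mol: a move of 0.1 kcal/mol.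

With 69 pairs of 60 reactions of this class counted, a gap moves by 0.2 kcal/mol in the median where a barrier moves by 1.3 kcal/mol (sizes alone), and by 0.9 kcal/mol or less in eight pairs of ten; the order that is called in the gas phase, in 58 pairs, stands in the conductor-like model of toluene in 54, is turned round in none and is too close to call in 4; this pair is among those counted.

When a further pair of the class is taken up, what the gap is in the gas phase serves as the estimate in the conductor-like model of toluene, and 0.9 kcal/mol is what eight of ten keep within; a barrier by itself moves by 1.3 kcal/mol in the median, at least twice as far as a gap (0.2 kcal/mol); the 0.9 kcal/mol comes from the spread of the gaps' moves and holds nothing of the error of the continuum model.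

This pair's own move of the gap, 0.1 kcal/mol, lies within the 0.9 kcal/mol of eight in ten; and the order stands: the lower barrier is the cyanomethyl member's in the gas phase and in the conductor-like model of toluene.

How often such an estimate holds was counted on some computed cases of the class; for further cases it may hold less often.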